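I start with the bonds in `C[C:5]([CH:6]=[CH2:2])=[CH2:1].C[C:9](C=O)=[CH2:3]>>C[C:5]1=[CH:6][CH2:2][C@@:9](C)(C=O)[CH2:3][CH2:1]1`. C2-C9 has to form. C1-C3 has to form. No bond breaks outright. C5-C1 drops to a single bond. C2-C6 drops to a single bond. C9-C3 drops to a single bond. C6-C5 rises to a double bond. The methyl group stays on C5. The methyl and formyl groups stay on C9. The product holds a ring of six carbons: C1, C3, C9, C2, C6 and C5.

The step drawn here, read from left to right, is a Diels-Alder reaction.

Now the geometry. The saddle point and the minima on both sides were optimised at B3LYP-D3(BJ)/def2-SVP. At the saddle point the reacting atoms form a ring of six atoms. The transition state is exo, and s-cis at the carbonyl group on C9. Every other level I look at is a single point on those geometries. Two questions are open. How high is the barrier? How far does that number differ from level to level?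

Unless something else is named, an energy here is an electronic energy at B3LYP-D3(BJ)/def2-SVP in the gas phase and a barrier is counted from the separated molecules. I take this as my reference, and the calculation gives a barrier of 12.9 kcal/mol at B3LYP-D3(BJ)/def2-SVP in the gas phase, in electronic energy, above the separated molecules. For the whole step I write down a reaction energy of -41.9 kcal/mol at B3LYP-D3(BJ)/def2-SVP in the gas phase, in electronic energy, between the separate, relaxed molecules of the two sides.

Now I go through the other levels, one functional after another. The next one in line yields a barrier of 22.2 kcal/mol at B3LYP/def2-SVP//B3LYP-D3(BJ)/def2-SVP in the gas phase, in electronic energy, above the separated molecules. How far is that from my reference? With B3LYP-D3(BJ)/def2-SVP as the reference, B3LYP/def2-SVP//B3LYP-D3(BJ)/def2-SVP gives a barrier, counted from the separated molecules, that is 9.3 kcal/mol higher, in electronic energy in the gas phase. The whole step here comes to a reaction energy of -33.6 kcal/mol at B3LYP/def2-SVP//B3LYP-D3(BJ)/def2-SVP in the gas phase, in electronic energy, between the separate, relaxed molecules of the two sides.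

I move to a different functional on the same basis set. This level delivers a barrier of 16.9 kcal/mol at ωB97X-D/def2-SVP//B3LYP-D3(BJ)/def2-SVP in the gas phase, in electronic energy, above the separated molecules. What is the shift this time? With B3LYP-D3(BJ)/def2-SVP as the reference, ωB97X-D/def2-SVP//B3LYP-D3(BJ)/def2-SVP gives a barrier, counted from the separated molecules, that is 4.0 kcal/mol higher, in electronic energy in the gas phase. For the whole step I note a reaction energy of -50.0 kcal/mol at ωB97X-D/def2-SVP//B3LYP-D3(BJ)/def2-SVP in the gas phase, in electronic energy, between the separate, relaxed molecules of the two sides.

One level remains, with a different functional and a different basis set. Here I find a barrier of 17.9 kcal/mol at M06-2X/6-311+G(d,p)//B3LYP-D3(BJ)/def2-SVP in the gas phase, in electronic energy, above the separated molecules. The whole step stands at a reaction energy of -43.3 kcal/mol at M06-2X/6-311+G(d,p)//B3LYP-D3(BJ)/def2-SVP in the gas phase, in electronic energy, between the separate, relaxed molecules of the two sides. And the shift for this last level? With B3LYP-D3(BJ)/def2-SVP as the reference, M06-2X/6-311+G(d,p)//B3LYP-D3(BJ)/def2-SVP gives a barrier, counted from the separated molecules, that is 5.0 kcal/mol higher, in electronic energy in the gas phase.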